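Which bonds have to be made and broken in `FC(F)(F)/[CH:6]=[CH:3]/[CH+][C:2](Cl)=[CH2:7]>>FC(F)(F)[C@@H:6]1[CH2:7][C+:2](Cl)C=[CH:3]1`?

As drawn, from left to right, this step is a 4 pi electrocyclic ring closure of a pentadienyl cation.

One new bond has to be made, C7-C6, and no bond is lost outright. C7-C2 drops to a single bond, and C3-C6 drops to a single bond. Both are drawn as double bonds in the reactant.

What is the reactant? It is an open chain of five carbons, with C6 and C7 at its two ends. C6 bears one hydrogen and the trifluoromethyl group, and its double bond runs to C3, which bears one hydrogen. The double bond between them is drawn trans. C3 is joined to an unlabelled carbon with one hydrogen, and the positive charge is drawn on that carbon. Next along the chain stands C2, which bears the chlorine atom and is double-bonded to C7, a methylene end.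

What sits at the two atoms that join? C6 holds a hydrogen and the trifluoromethyl group beside its link to C3. C7 holds two hydrogens beside its link to C2. The new bond therefore joins the substituted end of the chain to the unsubstituted end, and the chlorine stands on the atom next to C7.

What is new in the product? A ring of five carbons, closed by C7-C6. C6 is now a stereocentre that carries the trifluoromethyl group, and C7 is a ring methylene. The positive charge is drawn on C2, which still bears the chlorine, and C3 has its double bond to the unlabelled ring carbon.

The geometries come from B3LYP-D3(BJ)/def2-SVP; the barriers, electronic energies in the gas phase, count from the reactant at its lowest located minimum.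

At B3LYP-D3(BJ)/def2-SVP this step's barrier is 11.3 kcal/mol, at ωB97M-V/def2-TZVP 9.7 kcal/mol: a move by -1.6 kcal/mol.

For that change the class's median is -2.1 kcal/mol over 87 steps computed alike; eight of ten lie between -4.3 kcal/mol and -0.3 kcal/mol; this step lies inside that span.

For a next step of this class computed alike: add the class's median to the barrier at B3LYP-D3(BJ)/def2-SVP and allow for 2.2 kcal/mol: in eight of ten or more of these steps the sum lay that near the barrier at ωB97M-V/def2-TZVP.

For this step the sum is 9.2 kcal/mol and the barrier at ωB97M-V/def2-TZVP 9.7 kcal/mol: 0.5 kcal/mol apart, within the allowance; without the median added the miss is 1.6 kcal/mol; this step is itself among the 87 steps counted.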